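Start with the lactone on the left of `CCS[C@H]1C[C@@H:4]2[C:1](=O)[O:7][C@H:2]1[CH:8]=[CH:3]2>>O=[C:1]=[O:7].CCS[C@H]1C[CH:4]=[CH:3][CH:8]=[CH:2]1`. The carbonyl carbon C1 is bonded to C4 and to the ring oxygen O7, and O7 is bonded to C2. C2 is joined to C8 and C4 is joined to C3, and C8 and C3 share a double bond. The ring carbon next to C2 on its other side bears the ethylthio group, and a methylene group links that carbon to C4.

As drawn, from left to right, this step is a retro-Diels-Alder loss of carbon dioxide from the bicyclic adduct of a 2-pyrone and an alkene. Two bonds break, C4-C1 and C2-O7. In carbon dioxide, O7-C1 rises to a double bond. In the ring diene, C4-C3 and C8-C2 rise to double bonds, and C3-C8 drops to a single bond.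

The forecaster expected one continuous stage through a single transition state. It expected C2-O7 to lengthen first. It reasoned that the polar bond should pass negative charge to O7 and on to the carbonyl oxygen. It thought that C2 should carry partial positive or radical character well as an allylic position beside the C8-C3 double bond. C4-C1 was expected to go next. The forecaster reasoned that both bonds would need to stretch appreciably before the new pi system was felt, so the transition state should lie central. It judged that the barrier would come from the cost of breaking two sigma bonds.

Now to the calculation. Unless something else is named, barriers are counted from the minimum at the reactant end of the path and given in electronic energy, in the gas phase, at B3LYP-D3(BJ)/def2-SVP. The bond orders are of Wiberg's kind, in the IAO basis.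

What do C4-C1 and C2-O7 measure at the opening point of the stretch? 4% of the way along the stretch of the path in which the bonds change, the electronic energy at B3LYP-D3(BJ)/def2-SVP in the gas phase lies 9.0 kcal/mol above the minimum at the reactant end of the path; C4-C1 measures 1.53 Å (bond order 0.92), C2-O7 measures 1.66 Å (0.78).

Where does the transition state lie? 51% of the stretch of the path in which the bonds change lies before the transition state. The blind forecast that the transition state would be central holds: at the transition state the two breaking bonds stand, on average, at 53% of their change in bond order; under 40% counts as early and over 60% as late, so it is central; the per cent of the stretch measures something else, the place on the way.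

How high is the climb to that saddle point? The climb comes out as a barrier of 35.9 kcal/mol at ωB97M-V/def2-TZVP//B3LYP-D3(BJ)/def2-SVP in the gas phase, in electronic energy, above the minimum at the reactant end of the path. The path's own figure is a barrier of 28.6 kcal/mol at B3LYP-D3(BJ)/def2-SVP in the gas phase, in electronic energy, above the minimum at the reactant end of the path. The blind forecast of 32.0 kcal/mol for the barrier in electronic energy above the minimum at the reactant end of the path at B3LYP-D3(BJ)/def2-SVP in the gas phase turned out 3.4 kcal/mol too high.

Do the two bonds change together or one after the other? C2-O7 has made half of its change by 37% of the stretch of the path in which the bonds change, and C4-C1 has made half of its change by 61% of that stretch. On the sequence of the bonds, the blind forecast that C2-O7 would change before C4-C1 along the path holds: along the path C2-O7 changes before C4-C1. The forecast that the path would run in one stage holds: the path has a single stage.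

What remains of C4-C1 and C2-O7 near the close of the stretch? 98% of the way along the stretch of the path in which the bonds change, the electronic energy at B3LYP-D3(BJ)/def2-SVP in the gas phase lies 8.0 kcal/mol above the minimum at the reactant end of the path; C4-C1 measures 2.38 Å (bond order 0.08), C2-O7 measures 2.51 Å (0.02).

The point at 98% of that stretch is not the path's end: its energy stands 19.2 kcal/mol above the minimum at the product end of the path. The step comes with a -11.2 kcal/mol reaction energy at B3LYP-D3(BJ)/def2-SVP in the gas phase, in electronic energy, between the minima at the two ends of the path.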